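Read the drawing first, and only the drawing: `COC(=O)C[N:4]=[N+:8]=[N-:9].O=C(C(F)(F)F)[CH:3]=[CH2:5]>>COC(=O)C[N:4]1[N:8]=[N:9][CH2:5][C@@H:3]1C(=O)C(F)(F)F`. N4, at one end of the chain N4, N8, N9, carries a methylene group, and that methylene group bears the methyl ester group. N9, at the other end, carries no substituent. In the other molecule, C3 bears a carbonyl group that in turn carries a trifluoromethyl group, while C5 is a methylene end.

What has to change? Two bonds form, N4-C3 and N9-C5. C3-C5 drops to a single bond, as does N4-N8. The product holds a ring of five atoms. As drawn, from left to right, this step is a 1,3-dipolar cycloaddition of an azide to an alkene.

Can the drawing say how high the barrier is? It cannot, so a calculation has to be asked, and its level has to be named. The saddle point and the minima on both sides were optimised at B3LYP-D3(BJ)/def2-SVP in the gas phase. At that saddle point the reacting atoms form a ring of five atoms, and the carbonyl group on C3 is s-trans, its oxygen on the side of its bond to C3 away from the double bond C3-C5. Every other level below is a single point on those same structures. Two questions are open. How high is the barrier at the level of the optimisation? And what number does each single point give for this saddle point?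

Before any energy, the convention: what follows is electronic energy at B3LYP-D3(BJ)/def2-SVP in the gas phase, with each barrier counted from the separated molecules, wherever nothing else is named. The calculation finds an 8.1 kcal/mol barrier above the separated molecules, in electronic energy at B3LYP-D3(BJ)/def2-SVP in the gas phase.

Now the single points, one at a time. The first assigns the step a 16.4 kcal/mol barrier above the separated molecules, in electronic energy at B3LYP/6-31G(d)//B3LYP-D3(BJ)/def2-SVP in the gas phase. What if the basis set stays and the functional changes? Computed this way, the step has a 10.7 kcal/mol barrier above the separated molecules, in electronic energy at M06-2X/6-31G(d)//B3LYP-D3(BJ)/def2-SVP in the gas phase. And if that functional stays and the basis set changes? The last single point returns a 17.5 kcal/mol barrier above the separated molecules, in electronic energy at M06-2X/def2-TZVP//B3LYP-D3(BJ)/def2-SVP in the gas phase.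

What about the two ends of the step, with the ring closed? The optimisation level assigns a reaction energy of -27.8 kcal/mol between the separate, relaxed molecules of the two sides, in electronic energy at B3LYP-D3(BJ)/def2-SVP in the gas phase. In the same order, the first single point gives a reaction energy of -21.1 kcal/mol between the separate, relaxed molecules of the two sides, in electronic energy at B3LYP/6-31G(d)//B3LYP-D3(BJ)/def2-SVP in the gas phase. The second gives a reaction energy of -34.6 kcal/mol between the separate, relaxed molecules of the two sides, in electronic energy at M06-2X/6-31G(d)//B3LYP-D3(BJ)/def2-SVP in the gas phase. The third gives a reaction energy of -25.9 kcal/mol between the separate, relaxed molecules of the two sides, in electronic energy at M06-2X/def2-TZVP//B3LYP-D3(BJ)/def2-SVP in the gas phase.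

One question remains: how large is each shift of the barrier, measured from the level of the optimisation? Going from B3LYP-D3(BJ)/def2-SVP to B3LYP/6-31G(d)//B3LYP-D3(BJ)/def2-SVP, in electronic energy in the gas phase, raises the barrier, counted from the separated molecules, by 8.3 kcal/mol. Next, going from B3LYP-D3(BJ)/def2-SVP to M06-2X/6-31G(d)//B3LYP-D3(BJ)/def2-SVP, in electronic energy in the gas phase, raises the barrier, counted from the separated molecules, by 2.6 kcal/mol. Finally, going from B3LYP-D3(BJ)/def2-SVP to M06-2X/def2-TZVP//B3LYP-D3(BJ)/def2-SVP, in electronic energy in the gas phase, raises the barrier, counted from the separated molecules, by 9.4 kcal/mol.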